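In `C[C:1]1=[CH:2][CH2:8][CH2:13][CH:11]=[C:12]1C=O.N#C/[CH:10]=[CH:9]\C#N>>C[c:1]1[cH:2][cH:8][cH:13][cH:11][c:12]1C=O.N#C[CH2:10][CH2:9]C#N`, with H8-C10 and H13-C9 to be made and H8-C8 and C13-H13 to be broken, what does the barrier of this step say for a further step of its class?

As drawn, from left to right, this step is a transfer of two hydrogens from a dihydroarene to an alkene, drawn as one step.

The dihydroarene `C[C:1]1=[CH:2][CH2:8][CH2:13][CH:11]=[C:12]1C=O` is a ring of six carbons, running C1, C2, C8, C13, C11, C12. Its two methylene carbons, C8 and C13, are neighbours: C8 carries H8 and one further hydrogen, and C13 carries H13 and one further hydrogen. C1-C2 and C11-C12 are the double bonds of the ring. C2, bonded to C8, and C11, bonded to C13, each bear one hydrogen; C1 bears a methyl group and C12 a formyl group. C1 and C12 are bonded to each other, so the two double bonds are conjugated. The alkene `N#C/[CH:10]=[CH:9]\C#N` is a chain of four carbons with a nitrogen at each end. Its double bond is C10-C9, and each of these two carbons bears one hydrogen and one cyano group, the two cyano groups drawn cis. C10-C9 drops to a single bond. New in `C[c:1]1[cH:2][cH:8][cH:13][cH:11][c:12]1C=O` is a benzene ring, in which C8-C13, C8-C2 and C13-C11 gain double-bond character, and C8 and C13 each bear one hydrogen. In `N#C[CH2:10][CH2:9]C#N`, C10 bears the former H8 and C9 bears the former H13, and both are methylene carbons, each beside a cyano group.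

Both barriers start from the separated molecules; B3LYP-D3(BJ)/def2-SVP is the level of geometries, harmonic frequencies and energies alike; the gases are ideal, 1 atm each, 298.15 K; in this class two molecules meet at the saddle point. Three terms lead from the electronic barrier to the free energy of activation: zero-point energy, thermal enthalpy, and minus the temperature times the entropy, each as a change. A correction of +8.7 kcal/mol leads from this step's barrier of 21.3 kcal/mol in electronic energy to 30.0 kcal/mol in free energy. By itself the entropy term is +12.3 kcal/mol: two molecules that moved freely are one unit at the saddle point, and that motion is now vibration. Four in five corrections among 50 counted steps of this class fall between +8.4 kcal/mol and +9.8 kcal/mol; the median is +8.7 kcal/mol; the step told here lies inside that range. On a further step of the class add 8.7 kcal/mol to the electronic barrier and keep a margin of 1.1 kcal/mol: that held in at least four of five counted steps. On this step the rule predicts 30.0 kcal/mol, the calculation finds 30.0 kcal/mol, 0.0 kcal/mol away, inside the margin. On the same geometries the more reliable ωB97M-V/def2-TZVP gives this step an electronic barrier of 32.2 kcal/mol.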